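Looking at `C[O:3][CH:9](N)[CH2:4][CH2:6]N>>C[O:3][CH2:4][CH:9](N)[CH2:6]N`, where C9-C6 and C4-O3 have to form and C4-C6 and C9-O3 have to break, how high is the barrier, and how far does it depend on the kind of calculation?

A carbon-carbon bond forms, a carbon-oxygen bond forms, a carbon-carbon bond breaks and a carbon-oxygen bond breaks: this pattern the step shares with the other members of its class, steps that start from one molecule, all from two public data sets, all recomputed alike. For the class it counts which bonds change and which of them share an atom, nothing else in the molecule; no member has more than 10 non-hydrogen atoms.

Let us take the drawing slowly. The reactant is an open chain of three carbons, C9, C4 and C6, with no ring and no formal charge. C9 stands at one end of that chain and carries four partners: O3, an amino group, one hydrogen and C4. O3 bears a methyl group, and with it forms a methoxy group on C9. C4 is a methylene in the middle, bonded to C9 and C6. C6 is a methylene at the other end, and it bears the second amino group. At the saddle point the reacting atoms O3, C9, C6 and C4 form a ring of four atoms. In the product, the new C4-O3 bond places the methoxy group on C4, a methylene now bonded to O3 and C9. The new C9-C6 bond makes C9 the middle carbon of the chain, bearing its amino group, one hydrogen, C4 and C6.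

Geometries from B3LYP-D3(BJ)/def2-SVP; on them electronic energies in the gas phase, barriers from the minimum at the reactant end of the path. The barrier of this step: 95.7 kcal/mol at M06-2X/def2-TZVP; 94.7 kcal/mol at ωB97M-V/def2-TZVP; the move, -1.0 kcal/mol. Over 95 steps of the class, computed alike, that change has a median of -1.0 kcal/mol; its middle eight tenths run from -2.8 kcal/mol to -0.1 kcal/mol: this step lies inside that span. The class's median move, -1.0 kcal/mol, is smaller than the allowance, so it is the allowance that counts; what carries over to a next step computed alike is the barrier at M06-2X/def2-TZVP plus the class's median, with an allowance of 1.8 kcal/mol, as an estimate of the barrier at ωB97M-V/def2-TZVP: eight of ten or more of the counted steps lay inside. This step's own barriers, 95.7 kcal/mol at M06-2X/def2-TZVP and 94.7 kcal/mol at ωB97M-V/def2-TZVP, differ by 1.0 kcal/mol; adding the median gives 94.7 kcal/mol and leaves 0.0 kcal/mol: within the allowance. This step belongs to the 95 steps counted.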